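`c1ccc([C@@H:6]2[CH:1]=[CH:8][O:4]2)nc1`

Four bonds have to change, all of them in the ring of O4, C6, C1 and C8: `c1ccc([C@@H:6]2[CH:1]=[CH:8][O:4]2)nc1>>c1ccc(/[CH:6]=[CH:1]\[CH:8]=[O:4])nc1`. O4-C6 breaks, O4-C8 rises to a double bond, C1-C6 rises to a double bond, and C8-C1 drops to a single bond. No new pair of atoms is joined, since all four bonds link neighbours that are already bonded in the reactant.

The reactant holds a four-membered ring with the pyridine ring attached to C6. Once the link between O4 and C6 is gone, the ring has become an open chain running from C6 through C1 and C8 to O4, with a carbonyl group at its end. The drawn product has the pyridine ring and C8 cis across the new double bond. The step drawn here, read from left to right, is a four-electron ring opening of a 2H-oxete.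

The step passes through one saddle point. That saddle point and the minima on both sides were optimised at B3LYP-D3(BJ)/def2-SVP, and every other level here is a single point on those geometries. How high is the saddle point above the ring? How much does that figure depend on the level? And what energy separates the two sides?

One convention comes ahead of any energy: what follows is electronic energy at B3LYP-D3(BJ)/def2-SVP in the gas phase wherever nothing else is named, with each barrier counted from the reactant at its lowest located minimum. What does leaving the geometry's own level do to the barrier? Set against B3LYP-D3(BJ)/def2-SVP, M06-2X/6-31G(d)//B3LYP-D3(BJ)/def2-SVP raises the barrier, counted from the reactant at its lowest located minimum, by 8.1 kcal/mol, both in electronic energy in the gas phase. The second single-point level carries a shift of its own: set against B3LYP-D3(BJ)/def2-SVP, ωB97X-D/def2-SVP//B3LYP-D3(BJ)/def2-SVP raises the barrier, counted from the reactant at its lowest located minimum, by 6.2 kcal/mol, both in electronic energy in the gas phase.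

How high, then, is the barrier itself at each level? On the geometries optimised at B3LYP-D3(BJ)/def2-SVP, the saddle point's and those of the minima on both sides, the barrier in electronic energy above the reactant at its lowest located minimum in the gas phase comes to 27.5 kcal/mol at B3LYP-D3(BJ)/def2-SVP, 35.5 kcal/mol at M06-2X/6-31G(d) and 33.7 kcal/mol at ωB97X-D/def2-SVP.

What remains is the energy between the two sides, the four-membered ring on the left and the open chain on the right. The calculation assigns the step a reaction energy of -30.4 kcal/mol in electronic energy between the separate, relaxed molecules of the two sides at B3LYP-D3(BJ)/def2-SVP in the gas phase. Next comes a reaction energy of -24.5 kcal/mol in electronic energy between the separate, relaxed molecules of the two sides at M06-2X/6-31G(d)//B3LYP-D3(BJ)/def2-SVP in the gas phase. The remaining entry is a reaction energy of -25.3 kcal/mol in electronic energy between the separate, relaxed molecules of the two sides at ωB97X-D/def2-SVP//B3LYP-D3(BJ)/def2-SVP in the gas phase.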